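`C/[N:4]=[CH:5]/[CH:6]=[C:2](/C(=O)C(F)(F)F)[CH3:9]`

In the reactant, the methyl carbon C9, which bears H9, stands on C2 beside a trifluoroacetyl group, and another methyl group stands on the imine nitrogen N4: `C/[N:4]=[CH:5]/[CH:6]=[C:2](/C(=O)C(F)(F)F)[CH3:9]>>C[NH:4]/[CH:5]=[CH:6]\[C:2](C(=O)C(F)(F)F)=[CH2:9]`. As drawn, from left to right, this step is a [1,5] sigmatropic shift of hydrogen from a methyl group, cis to the imine carbon and facing the lone pair of nitrogen, to the nitrogen of a 1-azadiene, giving a dienamine. One molecule stands on each side, and the two are open-chain isomers. The reactant is an imine whose double bond C5-N4 is joined by the single bond C6-C5 to the alkene bond C2-C6, and a ketone carbonyl carbon is attached at C2. The product is a secondary amine, with the former H9 on N4 and two carbon-carbon double bonds in the chain. One new bond stands on the product side, H9-N4, and one bond is gone, H9-C9. C9 is a methyl carbon on the left and a terminal methylene carbon on the right. C9-C2 rises to a double bond, and C2-C6 drops to a single bond. C6-C5 rises to a double bond, and C5-N4 drops to a single bond. As drawn, the double bond C6-C5 of the product has N4 and C2 cis to each other. Geometries, harmonic frequencies and energies are all computed at B3LYP-D3(BJ)/def2-SVP in the gas phase; in this class one molecule becomes another; the two reaction energies told here are taken between the reactant and the product, each at its lowest located minimum, as the product side's energy less the reactant side's; each species counts as an ideal gas at 1 atm, 298.15 K; what is called the entropy term is minus the temperature times the change of entropy: plus where entropy is lost, minus where it is gained. This step's reaction energy is 1.2 kcal/mol in electronic energy and 2.0 kcal/mol in free energy: a correction of +0.8 kcal/mol. Over 17,607 computed steps of every class in which one molecule becomes another (up to 26 non-hydrogen atoms), the middle one of the corrections is +0.1 kcal/mol; four in five stay between -1.6 kcal/mol and +3.1 kcal/mol; so the rule by the count of molecules reads, for a step of no known class: its electronic reaction energy unchanged, with 3.0 kcal/mol as the margin. Taken by itself, this class has 193 counted steps with a median correction of +1.1 kcal/mol, and +0.3 kcal/mol to +1.9 kcal/mol holds four in five; the step told here stands inside that range. The class's own rule puts the reaction energy in free energy of a further step of the class at its electronic reaction energy plus 1.1 kcal/mol, margin 0.8 kcal/mol, that range's farthest reach from its median, which covers at least four in five of the counted steps; neither margin says how accurate a reaction energy is at this level: each measures the spread of the correction; the class's margin, 0.8 kcal/mol, is more than half of its median correction's 1.1 kcal/mol: the class's rule tells the sign of the correction rather than its size. On this step the rule by the count of molecules adds nothing: 1.2 kcal/mol against 2.0 kcal/mol computed, 0.8 kcal/mol apart, inside the count's margin of 3.0 kcal/mol. With the class's median instead, 1.2 kcal/mol plus 1.1 kcal/mol makes 2.3 kcal/mol, 0.3 kcal/mol away from the computed 2.0 kcal/mol, inside the class's margin of 0.8 kcal/mol; on this step the class's rule is the closer of the two.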